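This discussion keeps to one molecule and one step. The molecule at the reactant end of the path is `COc1ccc(/[N:3]=[C:1](\C)[N:6]=[N+:9]=[N-:5])cc1`. A methoxyphenyl group stands on N3, a double bond joins N3 to C1, and C1 carries a methyl group and the azide chain N6, N9, N5. The formal plus charge sits on N9 and the formal minus charge on N5. Read from N3 through C1, N6 and N9 to N5, the atoms form an open chain, and the two chain ends are unconnected.

With the reacting atoms labelled, the step as drawn is `COc1ccc(/[N:3]=[C:1](\C)[N:6]=[N+:9]=[N-:5])cc1>>COc1ccc(-[n:3]2[c:1](C)[n:6][n:9][n:5]2)cc1`. As drawn, from left to right, this step is an azide-tetrazole ring closure. The product, `COc1ccc(-[n:3]2[n:5][n:9][n:6][c:1]2C)cc1`, has a five-membered ring of four nitrogen atoms and one carbon atom. In the labelled drawing the ring runs N3, C1, N6, N9, N5 and back to N3. The methoxyphenyl group and the methyl group keep their attachments on both sides of the arrow.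

To follow the bonds along the path, the bond orders are of Wiberg's kind, in the IAO basis. N3-N5 forms and closes the ring. No bond breaks as drawn. Other bonds change in order alone: C1-N6 goes up in bond order, N3-C1 goes down, and N9-N5 goes down as well in computed order, though in the product's Kekulé form N9-N5 stays double and N6-N9 drops to a single bond.

That leaves several matters open. Where on the stretch of changing bonds does the transition state lie? How high is it? In how many stages do the bonds change? Where does N3-N5 reach the midpoint of its change? And how do the two ends of the path stand against each other?

Heights need a convention: barriers are counted from the minimum at the reactant end of the path; unless something else is named they are given in electronic energy, in the gas phase, at B3LYP-D3(BJ)/def2-SVP.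

The path can now be followed from the reactant end. Where does the transition state lie? The transition state lies at 32% of the stretch of the path in which the bonds change, and judged by how far the bond changes have come, the transition state is early. What there is to look at in the molecule at that point is the gap between N3 and N5, the two chain ends that the new bond joins. At 32% of the stretch of the path in which the bonds change the electronic energy at B3LYP-D3(BJ)/def2-SVP in the gas phase is 13.6 kcal/mol above the minimum at the reactant end of the path, with N3-N5 at 2.18 Å (bond order 0.32). The climb to the transition state comes out as a barrier of 13.6 kcal/mol in electronic energy above the minimum at the reactant end of the path at B3LYP-D3(BJ)/def2-SVP in the gas phase, and beside it stands a barrier of 14.4 kcal/mol in electronic energy above the minimum at the reactant end of the path at ωB97M-V/def2-TZVP//B3LYP-D3(BJ)/def2-SVP in the gas phase.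

How many stages does the change take? Along the path the bonds change in one stage. The midpoint of the ring closure is the next thing to locate: N3-N5 is half changed at 58% of the stretch of the path in which the bonds change.

The last place to look at stands toward the close of the stretch, with the same two atoms in view. At 97% of the stretch of the path in which the bonds change the electronic energy at B3LYP-D3(BJ)/def2-SVP in the gas phase is 6.6 kcal/mol below the minimum at the reactant end of the path, with N3-N5 at 1.45 Å (bond order 1.10). The point at 97% of that stretch is not the path's end: its energy stands 6.5 kcal/mol above the minimum at the product end of the path. The step has a reaction energy in electronic energy between the minima at the two ends of the path at B3LYP-D3(BJ)/def2-SVP in the gas phase that comes to -13.1 kcal/mol.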